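Which bonds do you have to make in `c1csc(/[CH:8]=[CH:3]/[CH:7]=[CH2:4])c1.C[N:1]=[O:2]>>C[N:1]1[C@@H:8](c2cccs2)[CH:3]=[CH:7][CH2:4][O:2]1`? Two: C8-N1 and C4-O2, and neither stands on the left of the arrow.

The step drawn here, read from left to right, is a hetero-Diels-Alder reaction of a diene with a heterodienophile.

What are the partners? On the left you have `[CH2:4]=[CH:7]/[CH:3]=[CH:8]/c1cccs1`, an open chain of four carbons, C8, C3, C7 and C4, with double bonds at C8-C3 and C7-C4, and `C[N:1]=[O:2]`, nitrosomethane, in which N1 carries a methyl group and is double-bonded to O2. What sits at the ends of the chain? C8 carries one hydrogen and a thiophene ring, joined through the ring carbon next to sulfur, and C4 is a methylene end. On the right stands a single molecule, `C[N:1]1[O:2][CH2:4][CH:7]=[CH:3][C@@H:8]1c1cccs1`, with a six-membered ring of N1, C8, C3, C7, C4 and O2. What becomes of the double bonds you started with? C8-C3 drops to a single bond, C7-C4 drops to a single bond, and N1-O2 drops to a single bond. C3-C7 rises to a double bond. And C8? In the product it is a stereocentre, with the thiophene ring, a hydrogen, N1 and C3 around it.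

Reaction energies are differences between the separate, relaxed molecules of the two sides; all energies are electronic energies in the gas phase; one set of geometries, optimised at B3LYP-D3(BJ)/def2-SVP, serves both levels. This step's reaction energy is -22.9 kcal/mol at B3LYP/def2-SVP and -30.3 kcal/mol at B3LYP-D3(BJ)/def2-SVP; that is a shift of -7.4 kcal/mol. For this class (648 counted steps), the same change of level shifts the reaction energy by -6.7 kcal/mol in the median, by -8.3 kcal/mol to -5.1 kcal/mol in eight of ten; among those counted, this step lies inside that span. On a further step of the class, take 6.7 kcal/mol off the value at B3LYP/def2-SVP, and the result estimates its reaction energy at B3LYP-D3(BJ)/def2-SVP, give or take 1.6 kcal/mol (how far the span above reaches from its median); that margin is on the change of level alone. On this step: -22.9 kcal/mol less 6.7 kcal/mol gives -29.6 kcal/mol, against -30.3 kcal/mol at B3LYP-D3(BJ)/def2-SVP, 0.7 kcal/mol away, inside the margin.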